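The reaction `CC(C)/[CH:4]=[S+:3]/[O-:7].CO/[CH:8]=[CH:5]/C>>CO[C@H:8]1[C@H:4](C(C)C)[S:3][O:7][C@@H:5]1C` has two bonds to make, C4-C8 and O7-C5, and a five-membered ring closes through C8, C4, S3, O7 and C5. In the same step C4-S3 drops to a single bond and C8-C5 drops to a single bond. The alkene here is `C/[CH:5]=[CH:8]/OC`, which carries a methoxy group on C8 and a methyl group on C5. A second reaction takes the same partner `CC(C)/[CH:4]=[S+:3]/[O-:7]` with the alkene `C/[CH:5]=[CH:8]/c1ccoc1`, which carries a 3-furyl group on C8 in place of the methoxy group and keeps the methyl group on C5. The methoxy group is joined to C8 through its oxygen, the 3-furyl group through a ring carbon. In both reactions C4 bears the isopropyl group and S3 stands between C4 and O7. The varied group sits directly on an atom of a forming bond, C4-C8, and next to C5, the carbon of the other forming bond, O7-C5. What does the exchange do to the barrier, and what happens at the transition state to the bond at C8 and to the bond at C5, one atom along?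

Here the level is ωB97M-V/def2-TZVP//B3LYP-D3(BJ)/def2-SVP in the gas phase, energies are told in electronic energy and a barrier is measured from the separated molecules, save where something else is named. Each member's transition state is the endo one; the exo paths are not compared here. Endo and exo go by the alkene's methyl group here, and not by its ether or aryl group. Going from the methoxy member to the 3-furyl member lowers the barrier in electronic energy above the separated molecules at ωB97M-V/def2-TZVP//B3LYP-D3(BJ)/def2-SVP in the gas phase by 4.3 kcal/mol, from 22.2 kcal/mol to 17.9 kcal/mol.

The bond at the varied carbon comes next; in the optimised structures, C4-C8 at the transition state of the 3-furyl member, 2.25 Å, is longer than that bond at the transition state of the methoxy member, 2.13 Å. Then comes the bond from C5 to O7, where O7-C5 at the transition state of the 3-furyl member, 2.13 Å, is shorter than that bond at the transition state of the methoxy member, 2.22 Å. How far have the forming bonds come at these points? The bond orders are of Wiberg's kind, in the IAO basis, at B3LYP-D3(BJ)/def2-SVP. In the calculation, the mean share of their change in bond order that the two forming bonds have made at the transition state of the methoxy member, 39%, and that at the transition state of the 3-furyl member, 36%, are about the same. The transition state is early in both members. How evenly do the two bonds change? The synchronicity at the transition state of the 3-furyl member, 0.97, is larger than that at the transition state of the methoxy member, 0.83. Where does the step end? The reaction energy in electronic energy between the separate, relaxed molecules of the two sides at ωB97M-V/def2-TZVP//B3LYP-D3(BJ)/def2-SVP in the gas phase for the methoxy member, -35.4 kcal/mol, and that for the 3-furyl member, -36.4 kcal/mol, are about the same. A second pair of barriers comes from the method of the geometries: the barrier in electronic energy above the separated molecules at B3LYP-D3(BJ)/def2-SVP in the gas phase for the methoxy member, 10.4 kcal/mol, is higher than that for the 3-furyl member, 6.9 kcal/mol. And which distance at the transition state goes with the barrier in this pair? In this pair the lower barrier in electronic energy above the separated molecules at ωB97M-V/def2-TZVP//B3LYP-D3(BJ)/def2-SVP in the gas phase goes with the shorter O7-C5 distance at the transition state.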